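What kind of transition state carries the step `[CH:2]#[N+:9][CH2-:1].C[C:4](C)=[N:3]C1CC1>>C[C:4]1(C)[CH:2]=[N:9][CH2:1][N:3]1C1CC1`, and what does it cost to reach it? As drawn, from left to right, this step is a 1,3-dipolar cycloaddition of a nitrile ylide to an imine. Partner A is `[CH:2]#[N+:9][CH2-:1]`, which bears C1, C2 and N9, and partner B is `C[C:4](C)=[N:3]C1CC1`, which bears N3 and C4.

Start from the drawn structures. In partner A, C1 is a methylene end with a formal negative charge, N9 carries a formal positive charge, and C2 is a carbon with one hydrogen, triple-bonded to N9. In partner B, C4 bears two methyl groups and is double-bonded to N3, and N3 bears a cyclopropyl group. Two bonds form, C2-C4 and C1-N3. C4-N3 drops to a single bond, and C2-N9 drops from a triple to a double bond. C1 and C2 are the two carbon ends of partner A, with N9 between them, so the new ring takes in all three of these atoms. C4 and N3 are neighbours in partner B, and the ring takes in both. The product has a five-membered ring of three carbons and two nitrogens.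

Two questions stand open. Do the two new bonds grow in one stage, or does an intermediate lie between them? And does the carbon with two methyl groups make its bond at the same pace as the nitrogen with the cyclopropyl group?

The bond orders are of Wiberg's kind, in the IAO basis and the charges are IAO charges, at B3LYP-D3(BJ)/def2-SVP. The saddle point has a single imaginary frequency of 401i cm-1. The optimised structure has C2-C4 at 2.35 Å and C1-N3 at 2.27 Å at the transition state. Which of the two has come further? The bond order of C2-C4 at the transition state, 0.26, and that of C1-N3, 0.26, are about the same, and at the transition state, C2-C4 and C1-N3 are about equally far along. Along the path C2-C4 and C1-N3 change together, and the path has a single stage. How far has the system travelled from the partners to the product? The two forming bonds have made 26% of their change in bond order on average at the transition state, and the saddle point is early. Among the bonds already present in the partners, the same structure has C4-N3 with a bond order of 1.60 at the transition state and N9-C1 with a bond order of 1.50.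

Which partner gives electrons on the way to this point? Partner A has given up 0.08 e of charge at the transition state, and partner B has taken up 0.08 e of charge at the transition state.

Unless something else is named, an energy here is an enthalpy at ωB97M-V/def2-TZVP on geometries from B3LYP-D3(BJ)/def2-SVP in the gas phase and a barrier is counted from the complex of the two partners. Which direction of electron flow has the narrower orbital gap? The gap from the HOMO of partner A to the LUMO of partner B at B3LYP-D3(BJ)/def2-SVP, 5.9 eV, and the gap from the HOMO of partner B to the LUMO of partner A at B3LYP-D3(BJ)/def2-SVP, 6.1 eV, are about the same.

How high is the barrier? The calculation gives a barrier that comes to 14.2 kcal/mol above the complex of the two partners, in enthalpy at ωB97M-V/def2-TZVP//B3LYP-D3(BJ)/def2-SVP in the gas phase. What does it cost to bend each partner into shape, and what does their attraction pay back? The 14.1 kcal/mol of electronic energy to distort partner A, the 7.5 kcal/mol of electronic energy to distort partner B and the electronic interaction energy of -14.3 kcal/mol between them add up to the barrier of 7.3 kcal/mol in electronic energy above the separated molecules at B3LYP-D3(BJ)/def2-SVP in the gas phase. Where does the step end? The path arrives at a reaction energy of -55.7 kcal/mol between the minima at the two ends of the path, in enthalpy at ωB97M-V/def2-TZVP//B3LYP-D3(BJ)/def2-SVP in the gas phase.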